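Which bonds change in this step, and how high is its barrier?

Begin with the groups in the drawing: `C[N+:9](C)([C@H:6](C(N)=O)[CH3:3])[O-:7]>>NC(=O)[CH:6]=[CH2:3].C[N:9](C)[OH:7]`. The step drawn here, read from left to right, is a Cope elimination. The single molecule on the left carries two formal charges. N9 has the plus charge and bears two methyl groups, and O7, bonded to N9 alone, has the minus charge. The remaining group on N9 is C6, a stereocentre that bears one hydrogen, a primary amide group and the methyl carbon C3. H3 is one of the three hydrogens on C3, and O7 is the atom that receives it. The H3-C3 bond breaks, the C6-N9 bond breaks, and the H3-O7 bond forms. Two molecules stand on the right. C3-C6 rises to a double bond in `[CH2:3]=[CH:6]C(N)=O`, where C3 is now a methylene end. In `C[N:9](C)[OH:7]`, O7 now bears the former H3, and N9 and O7 carry no formal charge.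

The class here is one where one molecule passes through the saddle point; the barriers stand above the reactant at its lowest located minimum, and B3LYP-D3(BJ)/def2-SVP supplied energies, geometries and harmonic frequencies, for an ideal gas at 298.15 K and 1 atm. Three terms lead from the electronic barrier to the free energy of activation: zero-point energy, thermal enthalpy, and minus the temperature times the entropy, each as a change. -4.9 kcal/mol: that is the correction of this step, whose barrier is 22.4 kcal/mol in electronic energy and 17.5 kcal/mol in free energy. A lone molecule gives up neither its translation nor much of its rotation on the way up, so the entropy term stays small: -0.8 kcal/mol. A median correction of -4.5 kcal/mol comes from 86 counted steps of the class; the range -5.5 kcal/mol to -3.5 kcal/mol covers four of five; the step told here lies inside that range. On a further step of the class take 4.5 kcal/mol off the electronic barrier and keep a margin of 1.0 kcal/mol: that held in at least four of five counted steps. 22.4 kcal/mol less 4.5 kcal/mol leaves 17.9 kcal/mol; computed: 17.5 kcal/mol; the gap, 0.4 kcal/mol, lies inside the margin. This step's electronic barrier is better taken from ωB97M-V/def2-TZVP, which on the same geometries gives 31.5 kcal/mol.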